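In `[BH3-:4][NH3+:9].COC(OC)/[CH:5]=[N:2]/C>>[BH2:4][NH2:9].COC(OC)[CH2:5][NH:2]C`, the bonds to be made are H9-N2 and H4-C5, and the bonds to be broken are H9-N9 and B4-H4. As drawn, from left to right, this step is a transfer of two hydrogens from an amine borane to an imine. The amine borane `[BH3-:4][NH3+:9]` joins B4 to N9. B4 bears three hydrogens, H4 among them, and a formal negative charge, while N9 bears three hydrogens, H9 among them, and a formal positive charge. The imine `C/[N:2]=[CH:5]/C(OC)OC` has a double bond between C5 and N2. N2 carries a methyl group, and C5 carries one hydrogen and a carbon that bears two methoxy groups and one hydrogen. H9 passes from N9 to N2, and H4 passes from B4 to C5. C5-N2 drops to a single bond. In the amine `C[NH:2][CH2:5]C(OC)OC`, N2 bears the former H9 and the methyl group, and C5 is a methylene carbon bearing the former H4. The boron-nitrogen product `[BH2:4][NH2:9]` has two hydrogens on B4 and two on N9, and both atoms are formally neutral. The structures are the gas-phase ones throughout, and a solvent model is laid on them in single-point calculations; all barriers rest on electronic energies from B3LYP-D3(BJ)/def2-SVP; as its zero a barrier has the separated molecules. For this step a barrier of 3.4 kcal/mol in the gas phase stands beside one of 14.4 kcal/mol in a conductor-like polarizable continuum model of acetonitrile, and the shift is +11.0 kcal/mol. Taking the 117 counted steps of the class together, the shift of the barrier has +9.4 kcal/mol as its median and +6.9 kcal/mol to +11.1 kcal/mol as the span of eight in ten; this step belongs to those counted and lies within that span. If a further step of this class is in question, to get the barrier in the conductor-like model of acetonitrile, add 9.4 kcal/mol to the one in the gas phase; the margin that goes with the estimate is 2.5 kcal/mol, the span's greatest distance from the median; what the margin covers is the shift's spread among the counted steps, not a model's error. With this step's own numbers the rule reads 3.4 kcal/mol plus 9.4 kcal/mol, or 12.8 kcal/mol; in the conductor-like model of acetonitrile the calculation finds 14.4 kcal/mol, so that 1.6 kcal/mol lies between the two, inside the margin; the barrier in the gas phase, left as it is, lies 11.0 kcal/mol from the value computed in the conductor-like model of acetonitrile. On the same geometries the more reliable ωB97M-V/def2-TZVP gives this step a gas-phase barrier of 12.0 kcal/mol.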